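The starting structure `C/[CH:7]=[C:3](\O)[C:9](=O)[CH:1]=O` carries a methyl group on C7 and a hydroxy group on C3, and these two carbons are joined by a double bond. C3 is bonded to the ketone carbon C9, and C9 bears the formyl carbon C1. Four carbons thus lie in a chain, C7, C3, C9 and C1, with an oxygen on each of the three that come behind C7.

Two paths lead away from this structure, and in both of them C9-C1 breaks. In path 2, written `C/[CH:7]=[C:3](\O)[C:9](=O)[CH:1]=O>>C[C@@H:7]1[C:9](=O)[C@@:3]1(O)[CH:1]=O`, C9-C7 forms and C3-C1 forms, while C3-C7 drops to a single bond. The product `C[C@@H:7]1[C:9](=O)[C@@:3]1(O)[CH:1]=O` holds a ring of three carbons, one of them the ketone carbon, and C3 now bears both the hydroxy group and the formyl group. In path 1, written `C/[CH:7]=[C:3](\O)[C:9](=O)[CH:1]=O>>C[CH:7]([CH:1]=O)[C:3](O)=[C:9]=O`, C1-C7 forms, C3-C7 drops to a single bond and C9-C3 rises to a double bond. The product `C[CH:7]([CH:1]=O)[C:3](O)=[C:9]=O` is an open chain in which the formyl group sits on the methyl-bearing carbon and C9 is doubly bonded both to C3 and to its oxygen. In each path the reacting atoms form a ring of four atoms at the transition state.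

From the structures alone, the forecaster pictured path 1 as a plain shift of the formyl group from one end of the chain to the other. It reasoned that the carbonyl character of the migrating carbon should help it bridge the two ends. The hydroxy group was expected to steady the unit that emerges along the neighbouring carbons. For path 2 the forecaster reasoned that a single transition state would have to carry more bond changes in a compact region. It thought that closing the small carbonyl-bearing ring would add a further cost at that point. The forecaster judged that path 1 would have the lower barrier by a clear gap.

For the energies, what follows is electronic energy at ωB97M-V/def2-TZVP on geometries from B3LYP-D3(BJ)/def2-SVP in the gas phase wherever nothing else is named, with each barrier counted from the minimum at the reactant end of the path. On the order of the two barriers, the blind forecast that path 1 would have the lower barrier holds: the barrier in electronic energy above the minimum at the reactant end of the path at ωB97M-V/def2-TZVP//B3LYP-D3(BJ)/def2-SVP in the gas phase on path 2, 77.4 kcal/mol, is higher than that on path 1, 66.1 kcal/mol. As to the size of the difference, the blind forecast of 12.0 kcal/mol for the gap by which path 1 would lie below the other, both barriers taken in electronic energy above the minimum at the reactant end of the path at ωB97M-V/def2-TZVP//B3LYP-D3(BJ)/def2-SVP in the gas phase, came out 0.7 kcal/mol too large, which counts as a hit.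

The geometries at the two saddle points come next. The optimised structure of path 2 has C9-C7 at 1.64 Å and C3-C1 at 2.21 Å and C9-C1 at 1.78 Å at the transition state of path 2. In path 1 the calculation finds C1-C7 at 1.79 Å and C9-C1 at 1.71 Å at the transition state of path 1. How far each bond has come needs a convention: charges are IAO charges and bond orders are Wiberg bond orders in the IAO basis, at B3LYP-D3(BJ)/def2-SVP. By that count, C9-C7 is further along than C3-C1 at the transition state of path 2, and at the transition state of path 2, C9-C1 is less advanced than C9-C7. In the formyl shift, C1-C7 is further along than C9-C1 at the transition state of path 1. On the position along the path, the transition state is central in both paths.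

The product ends are also part of the comparison: the reaction energy in electronic energy between the minima at the two ends of the path at ωB97M-V/def2-TZVP//B3LYP-D3(BJ)/def2-SVP in the gas phase on path 2, 20.1 kcal/mol, is higher than that on path 1, 11.5 kcal/mol. For the barriers themselves, the barrier in electronic energy above the minimum at the reactant end of the path at ωB97M-V/def2-TZVP//B3LYP-D3(BJ)/def2-SVP in the gas phase of path 2 lies 11.3 kcal/mol above that of path 1. Accordingly, path 1 is favoured over path 2, of the paths computed.

The methyl-bearing carbon receives a new bond in both paths, from C9 in one and from C1 in the other. In the computed charges, the charge on C7 at the transition state of path 1, -0.21 e, is more negative than that at the transition state of path 2, -0.16 e. Does the charge on this carbon go along with the barrier in this pair? In this pair the lower barrier in electronic energy above the minimum at the reactant end of the path at ωB97M-V/def2-TZVP//B3LYP-D3(BJ)/def2-SVP in the gas phase goes with the more negative charge on C7 at the transition state.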